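Student: What happens, bond by bond, in `C[C@H:9]1[CH2:2][C:5](c2ccc(C(F)(F)F)cc2)=[N:4]1>>C/[CH:9]=[N:4]/[C:5](c1ccc(C(F)(F)F)cc1)=[CH2:2]`?

Tutor: Start with the groups on the drawn ring. The reactant has a four-membered ring of C2, C5, N4 and C9. C9 carries a methyl group and a hydrogen, C2 is a methylene, and C5 carries a phenyl ring with a trifluoromethyl group opposite its point of attachment. N4 carries no substituent.

The step drawn here, read from left to right, is a four-electron ring opening of a 1-azetine.

Now compare the two sides. C2-C9 breaks. C2-C5 rises to a double bond, N4-C9 rises to a double bond, and C5-N4 drops to a single bond.

To follow these bonds along the path, we need one convention: the charges are IAO charges and the bond orders are of Wiberg's kind, in the IAO basis, at B3LYP-D3(BJ)/def2-SVP.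

What length does the breaking bond reach at the saddle point? The optimised structures have C2-C9 measuring 1.56 Å at the reactant end of the path and C2-C9 measuring 2.12 Å at the transition state. How far has its bond order moved? C2-C9 has made 45% of its change in bond order, with a C2-C9 bond order of 0.57. And the three bonds that change order? The same structure has a C2-C5 bond order of 1.31, an N4-C9 bond order of 1.33 and a C5-N4 bond order of 1.50.

Where does that place the saddle point on the path? The transition state is central, and the path runs in one stage.

What happens to the charge on the two carbons that part? The calculation places a charge of -0.30 e on C2 at the reactant end of the path and a charge of -0.36 e on C2 at the transition state. Alongside these stand a charge of 0.03 e on C9 at the reactant end of the path and a charge of 0.07 e on C9 at the transition state.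

How high is the climb? Unless something else is named, an energy here is an enthalpy at ωB97M-V/def2-TZVP on geometries from B3LYP-D3(BJ)/def2-SVP in the gas phase, and a barrier is counted from the minimum at the reactant end of the path. The climb comes out as a 32.8 kcal/mol barrier in enthalpy above the minimum at the reactant end of the path at ωB97M-V/def2-TZVP//B3LYP-D3(BJ)/def2-SVP in the gas phase.

And where does the step end? It closes with a reaction energy in enthalpy between the minima at the two ends of the path at ωB97M-V/def2-TZVP//B3LYP-D3(BJ)/def2-SVP in the gas phase that comes to -1.9 kcal/mol.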